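`C=[C:5](N)[C:6](=[O:1])[CH:7]=[C:8](N)N`

Two bonds carry this rearrangement: C8-C5 forms and C6-C5 breaks. The starting material is `C=[C:5](N)[C:6](=[O:1])[CH:7]=[C:8](N)N`. In it C5, the carbon that bears an amino group and a terminal methylene, is attached to the carbonyl carbon C6. C6 is double-bonded to O1 and single-bonded to C7, and C7 is double-bonded to C8, which holds two amino groups. The product is `C=[C:5](N)[C:8](N)(N)[CH:7]=[C:6]=[O:1]`. Here C5 sits on C8, and C8 now has four single bonds. C8-C7 drops to a single bond, C6-C7 rises to a double bond, and the carbonyl end becomes a ketene unit running C7, C6, O1.

So the aminovinyl group on C5 leaves C6 and arrives at C8, two atoms further along the chain. At the transition state the four carbons C5, C6, C7 and C8 make up a ring, and O1 hangs outside it on C6.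

That leaves plain questions for someone who wants to know what this shift costs. How long are the old and the new bond to C5 at points along the way? Where on the path does the transition state lie? How high is the barrier?

Two conventions are needed to read what comes next. On the bonds, by bond order is meant the Wiberg bond order in the IAO basis. On the energies, energies are given in electronic energy at B3LYP-D3(BJ)/def2-SVP in the gas phase, unless something else is named, and a barrier is counted from the minimum at the reactant end of the path.

Start near the reactant end and look at C5 and its two partners, C6 and C8. The calculation finds that at 5% of the stretch of the path in which the bonds change the electronic energy at B3LYP-D3(BJ)/def2-SVP in the gas phase is 38.7 kcal/mol above the minimum at the reactant end of the path, with C8-C5 at 2.47 Å (bond order 0.02), C6-C5 at 1.63 Å (0.86).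

Next, go to the top of the profile and look at the same two distances from C5, one to the carbonyl carbon and one to the diamino carbon. According to the computed path, the transition state comes at 54% of the stretch of the path in which the bonds change. In the optimised saddle-point region, at 54% of the stretch of the path in which the bonds change the electronic energy at B3LYP-D3(BJ)/def2-SVP in the gas phase is 64.6 kcal/mol above the minimum at the reactant end of the path, with C8-C5 at 2.06 Å (bond order 0.41), C6-C5 at 2.05 Å (0.35).

How do the two bonds to C5 pace themselves along the path? For the new bond, C8-C5 reaches half of its change at 58% of the stretch of the path in which the bonds change. For the old one, C6-C5 reaches half of its change at 44% of that stretch. As for the overall form of the profile, the path has a single stage.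

What remains is the price of the shift. Along the path itself the climb amounts to a barrier in electronic energy above the minimum at the reactant end of the path at B3LYP-D3(BJ)/def2-SVP in the gas phase that comes to 64.6 kcal/mol. A single-point energy on the same geometries yields a barrier in electronic energy above the minimum at the reactant end of the path at ωB97M-V/def2-TZVP//B3LYP-D3(BJ)/def2-SVP in the gas phase that comes to 65.4 kcal/mol.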